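What happens, bond by bond, when `O=c1onc(Cc2ccc(-c3ccoc3)cc2)o1` gives up carbon dioxide?

Let us begin at the reactant end, with the same molecule carrying its atom labels: `O=[c:1]1[o:9][n:3][c:2]([CH2:4]c2ccc(-c3ccoc3)cc2)[o:5]1`. Take your time over the ring, which has five atoms: C1, O9, N3, C2 and O5. C1 carries an exocyclic oxygen as a carbonyl group, and it is also bonded to both ring oxygens, O9 and O5. O9 joins C1 to N3, O5 joins C1 to C2, and N3 is drawn with a double bond to C2. Outside the ring, C2 carries the methylene carbon C4, which links it to a benzene ring, and the para position of that benzene ring bears a furan ring.

Now write both sides of the change: `O=[c:1]1[o:9][n:3][c:2]([CH2:4]c2ccc(-c3ccoc3)cc2)[o:5]1>>O=[C:1]=[O:9].c1cc(-c2ccc([CH2:4][N:3]=[C:2]=[O:5])cc2)co1`. As drawn, from left to right, this step is a loss of carbon dioxide from a dioxazolone to an isocyanate (the Lossen type).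

Compare the two sides atom by atom. One bond forms, C4-N3, and three break: C4-C2, N3-O9 and C1-O5. C1 keeps O9 and the exocyclic oxygen, and that unit is carbon dioxide. O9-C1 rises to a double bond. C2 keeps O5 and N3, with C4 now on N3, and that unit is the isocyanate `[O:5]=[C:2]=[N:3][CH2:4]c1ccc(-c2ccoc2)cc1`. C2-O5 rises to a double bond.

Two conventions are needed for what comes next. Here, unless something else is named, an energy here is an electronic energy at B3LYP-D3(BJ)/def2-SVP in the gas phase, and a barrier is counted from the minimum at the reactant end of the path. Also, bond orders are Wiberg bond orders in the IAO basis.

So, where on the path does the transition state lie? The transition state comes at 35% of the stretch of the path in which the bonds change. Look there at the four labelled bonds, C4-N3, C4-C2, N3-O9 and C1-O5. 35% into the stretch of the path in which the bonds change, the electronic energy at B3LYP-D3(BJ)/def2-SVP in the gas phase stands at 37.0 kcal/mol above the minimum at the reactant end of the path; C4-N3 is 2.24 Å long (bond order 0.12), C4-C2 is 1.58 Å long (0.80), N3-O9 is 1.93 Å long (0.35), C1-O5 is 2.14 Å long (0.19).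

How high is that climb? The calculation gives a barrier in electronic energy above the minimum at the reactant end of the path at B3LYP-D3(BJ)/def2-SVP in the gas phase that comes to 37.0 kcal/mol. Beside it stands a barrier in electronic energy above the minimum at the reactant end of the path at ωB97M-V/def2-TZVP//B3LYP-D3(BJ)/def2-SVP in the gas phase that comes to 41.8 kcal/mol.

Which bonds have moved further at the transition state, the two at the ring oxygens or the two at C4? N3-O9 is further along than C4-N3 at the transition state, and at the transition state, N3-O9 is further along than C4-C2. Likewise, at the transition state, C1-O5 is further along than C4-N3, and at the transition state, C4-C2 is less advanced than C1-O5.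

And how far has the set of four bonds come at that point? The four forming and breaking bonds have made 44% of their change in bond order at the transition state, on average: by that measure (under 40% early, over 60% late) it is central; where it lies on the way, in per cent of the stretch, is another measure.

Do the bonds change together or one after the other? Along the path C1-O5 changes before C4-C2, and along the path N3-O9 changes before C4-N3. The path has a single stage.

Now keep your eye on C4, the atom that is bonded to C2 in the reactant and to N3 in the isocyanate. 99% into the stretch of the path in which the bonds change, the electronic energy at B3LYP-D3(BJ)/def2-SVP in the gas phase stands at 16.8 kcal/mol below the minimum at the reactant end of the path; C4-N3 is 1.54 Å long (bond order 0.85), C4-C2 is 2.09 Å long (0.07), N3-O9 is 2.89 Å long (0.00), C1-O5 is 2.54 Å long (0.01).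

The point at 99% of that stretch is not the path's end: its energy stands 27.9 kcal/mol above the minimum at the product end of the path. The step has a -44.7 kcal/mol reaction energy in electronic energy between the minima at the two ends of the path at B3LYP-D3(BJ)/def2-SVP in the gas phase.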